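Two bonds have to break in `CC(C)OC[C@@:1]1([O:8]C)[N:9]=[N:4]1>>CC(C)OC[C:1][O:8]C.[N:9]#[N:4]`: C1-N9 and C1-N4. The step drawn here, read from left to right, is a loss of dinitrogen from a diazirine to a carbene. Look at the reactant, `C[O:8][C:1]1(COC(C)C)[N:9]=[N:4]1`. C1, N9 and N4 make up a ring of three atoms, and N9-N4 is drawn as a double bond. C1 also carries O8, which bears a methyl group, and a methylene group that leads on to an ether oxygen and an isopropyl group. On the right of the arrow, N9 and N4 leave as `[N:9]#[N:4]`, where N9-N4 rises to a triple bond. C1 stays in `CO[C]COC(C)C` with both of its substituents.

So how high is the climb to the saddle point? Which of the numbers we can quote for it do we call the barrier? And where does the step end up?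

We start from a convention: the level is ωB97M-V/def2-TZVP//B3LYP-D3(BJ)/def2-SVP in the gas phase and the energies are given in electronic energy, unless something else is named; a barrier is counted from the reactant at its lowest located minimum. On that footing the saddle point stands at a barrier of 27.8 kcal/mol in electronic energy above the reactant at its lowest located minimum at ωB97M-V/def2-TZVP//B3LYP-D3(BJ)/def2-SVP in the gas phase.

Now we walk through the kinds of energy. With zero-point energy, we write a barrier of 25.9 kcal/mol in electronic energy with zero-point energy above the reactant at its lowest located minimum at ωB97M-V/def2-TZVP//B3LYP-D3(BJ)/def2-SVP in the gas phase. The enthalpy of activation is the difference in enthalpy between the saddle point and the reactant. For this step we then have a barrier of 26.0 kcal/mol in enthalpy above the reactant at its lowest located minimum at ωB97M-V/def2-TZVP//B3LYP-D3(BJ)/def2-SVP in the gas phase. Free energy comes next, at a barrier of 25.9 kcal/mol in free energy (harmonic, 1 atm) above the reactant at its lowest located minimum at ωB97M-V/def2-TZVP//B3LYP-D3(BJ)/def2-SVP in the gas phase. Changing the standard state, we get a barrier of 25.9 kcal/mol in free energy (harmonic, 1 M) above the reactant at its lowest located minimum at ωB97M-V/def2-TZVP//B3LYP-D3(BJ)/def2-SVP in the gas phase. The low modes get their own treatment in a barrier of 25.7 kcal/mol in free energy (low modes after Grimme, 1 atm) above the reactant at its lowest located minimum at ωB97M-V/def2-TZVP//B3LYP-D3(BJ)/def2-SVP in the gas phase. The standard state changes once more in a barrier of 25.7 kcal/mol in free energy (low modes after Grimme, 1 M) above the reactant at its lowest located minimum at ωB97M-V/def2-TZVP//B3LYP-D3(BJ)/def2-SVP in the gas phase.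

Now we hold the geometries still and change the method. On the geometries optimised at B3LYP-D3(BJ)/def2-SVP, the saddle point's and those of the minima on both sides, the barrier in electronic energy above the reactant at its lowest located minimum in the gas phase comes to 25.3 kcal/mol at B3LYP-D3(BJ)/def2-SVP, 21.9 kcal/mol at B3LYP-D3(BJ)/def2-TZVP, 31.3 kcal/mol at PBE0-D3(BJ)/def2-SVP, 29.4 kcal/mol at ωB97X-D/6-311+G(d,p) and 27.8 kcal/mol at ωB97M-V/def2-TZVP. Set against the level of the geometries, going from B3LYP-D3(BJ)/def2-SVP to B3LYP-D3(BJ)/def2-TZVP//B3LYP-D3(BJ)/def2-SVP, in electronic energy in the gas phase, lowers the barrier, counted from the reactant at its lowest located minimum, by 3.4 kcal/mol. On that same comparison, going from B3LYP-D3(BJ)/def2-SVP to PBE0-D3(BJ)/def2-SVP//B3LYP-D3(BJ)/def2-SVP, in electronic energy in the gas phase, raises the barrier, counted from the reactant at its lowest located minimum, by 6.0 kcal/mol. Likewise, going from B3LYP-D3(BJ)/def2-SVP to ωB97X-D/6-311+G(d,p)//B3LYP-D3(BJ)/def2-SVP, in electronic energy in the gas phase, raises the barrier, counted from the reactant at its lowest located minimum, by 4.1 kcal/mol.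

We bring in the continuum models last, and going from the gas phase to a conductor-like polarizable continuum model of acetonitrile at B3LYP-D3(BJ)/def2-SVP, in electronic energy, moves the barrier, counted from the reactant at its lowest located minimum, by 0.0 kcal/mol, which counts as about the same. Staying with that medium, going from the gas phase to the SMD (solvation model based on density) continuum model of acetonitrile at B3LYP-D3(BJ)/def2-SVP, in electronic energy, moves the barrier, counted from the reactant at its lowest located minimum, by 0.3 kcal/mol, which counts as about the same. Moving to the other medium, going from the gas phase to a conductor-like polarizable continuum model of toluene at B3LYP-D3(BJ)/def2-SVP, in electronic energy, moves the barrier, counted from the reactant at its lowest located minimum, by 0.0 kcal/mol, which counts as about the same. There too, going from the gas phase to the SMD (solvation model based on density) continuum model of toluene at B3LYP-D3(BJ)/def2-SVP, in electronic energy, moves the barrier, counted from the reactant at its lowest located minimum, by 0.1 kcal/mol, which counts as about the same.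

Where does the step lead? We write a reaction energy of 0.8 kcal/mol in electronic energy between the minima at the two ends of the path at B3LYP-D3(BJ)/def2-SVP in the gas phase. We close on a reaction energy of -3.3 kcal/mol in electronic energy between the minima at the two ends of the path at ωB97M-V/def2-TZVP//B3LYP-D3(BJ)/def2-SVP in the gas phase.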